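The bonds to make in `Fc1c(F)c(F)c([C:5]#[N+:6][S-:2])c(F)c1F.C[C:1]#[C:9]Br>>C[c:1]1[s:2][n:6][c:5](-c2c(F)c(F)c(F)c(F)c2F)[c:9]1Br` are C5-C9 and S2-C1. No bond is drawn as breaking. The triple bonds C5-N6 and C9-C1 of the two reactants end up as bonds of the new ring. The first reactant, `Fc1c(F)c(F)c([C:5]#[N+:6][S-:2])c(F)c1F`, brings the chain of C5, N6 and S2, with a pentafluorophenyl ring on C5. The second, `C[C:1]#[C:9]Br`, brings C1 and C9, with a methyl group on C1 and bromine on C9.

In the second member of this pair, the partner is `C[C:1]#[C:9]CO`: a hydroxymethyl group replaces the bromine on C9, and the rest of the reacting system stays as drawn. The varied group therefore sits directly on a reacting atom. C9 is one end of the new bond C5-C9, and it is bonded to C1, one end of the new bond S2-C1.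

What does this exchange do to the barrier? Does the new bond at C9 differ between the two transition states, and what of S2-C1, one atom away? Where does each reaction end?

As the convention for what comes next, the level is ωB97M-V/def2-TZVP//B3LYP-D3(BJ)/def2-SVP in the gas phase and the energies are given in electronic energy, unless something else is named; a barrier is counted from the separated molecules. With the exchange on C9, going from the bromo member to the hydroxymethyl member lowers the barrier in electronic energy above the separated molecules at ωB97M-V/def2-TZVP//B3LYP-D3(BJ)/def2-SVP in the gas phase by 1.5 kcal/mol, from 10.7 kcal/mol to 9.2 kcal/mol.

For the progress of the bonds, by bond order is meant the Wiberg bond order in the IAO basis, at B3LYP-D3(BJ)/def2-SVP. The bond at the varied atom is the first to inspect. How long is C5-C9 in each saddle point? C5-C9 at the transition state of the hydroxymethyl member, 2.30 Å, is shorter than that bond at the transition state of the bromo member, 2.36 Å. Then come the bond one atom away and the progress of the two new bonds. The two members are about the same in the S2-C1 distance, the share of its change in bond order that C5-C9 has made and the share of its change in bond order that S2-C1 has made, all at the transition state.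

How do the two new bonds stand against each other within each member? At the transition state of the bromo member, S2-C1 and C5-C9 are about equally far along, and C5-C9 and S2-C1 are about equally far along at the transition state of the hydroxymethyl member. And where on the path does the saddle point lie? In the calculation, the transition state is early in both members.

Where does the step end, once the ring has closed? The reaction energy in electronic energy between the separate, relaxed molecules of the two sides at ωB97M-V/def2-TZVP//B3LYP-D3(BJ)/def2-SVP in the gas phase for the bromo member, -93.4 kcal/mol, is lower than that for the hydroxymethyl member, -89.9 kcal/mol.

Read at the level that supplied the geometries, the barrier in electronic energy above the separated molecules at B3LYP-D3(BJ)/def2-SVP in the gas phase for the hydroxymethyl member, 5.0 kcal/mol, is lower than that for the bromo member, 7.6 kcal/mol.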